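`C[C:3](C)=[CH2:4].O=[C:2]=[CH:1][OH:6]`

Six atoms make up the ring in which the bonds change at the saddle point: C1, C2, C3, C4, H6 and O6. They come from two molecules, the alkene `C[C:3](C)=[CH2:4]` and the hydroxy-substituted ketene `O=[C:2]=[CH:1][OH:6]`, and the whole step is `C[C:3](C)=[CH2:4].O=[C:2]=[CH:1][OH:6]>>C[C:3](C)([C:2](=O)[CH:1]=[O:6])[CH3:4]`. Read from the drawn structures, the changes are these. C3, which carries two methyl groups, is joined to the central ketene carbon, so that C3-C2 forms. The methylene end of the alkene takes up the hydroxyl hydrogen: C4-H6 forms, and O6-H6 breaks. Within the ring, C3-C4 drops to a single bond, C2-C1 drops to a single bond, and C1-O6 rises to a double bond. The product `CC(C)(C)C(=O)C=O` thus holds a tert-butyl group on a ketone carbon, with an aldehyde group next to it.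

The saddle point and the minima on both sides of it were optimised at B3LYP-D3(BJ)/def2-SVP in the gas phase; every other level discussed below is a single point on those geometries. What this case can show is limited to one matter. How high is the barrier at the level of the geometries, and how does the number move when the level is changed?

As a convention, energies are given in electronic energy at B3LYP-D3(BJ)/def2-SVP in the gas phase, unless something else is named, and a barrier is counted from the separated molecules. At the geometries' own level the calculation gives a barrier of 12.8 kcal/mol in electronic energy above the separated molecules at B3LYP-D3(BJ)/def2-SVP in the gas phase.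

The next level keeps the functional and the basis set and leaves out the dispersion term. Here the calculation gives a barrier of 19.4 kcal/mol in electronic energy above the separated molecules at B3LYP/def2-SVP//B3LYP-D3(BJ)/def2-SVP in the gas phase. Against the starting value, going from B3LYP-D3(BJ)/def2-SVP to B3LYP/def2-SVP//B3LYP-D3(BJ)/def2-SVP, in electronic energy in the gas phase, raises the barrier, counted from the separated molecules, by 6.6 kcal/mol.

The two remaining levels change both the functional and the basis set. For one of them the calculation gives a barrier of 23.5 kcal/mol in electronic energy above the separated molecules at M06-2X/def2-TZVP//B3LYP-D3(BJ)/def2-SVP in the gas phase, and going from B3LYP-D3(BJ)/def2-SVP to M06-2X/def2-TZVP//B3LYP-D3(BJ)/def2-SVP, in electronic energy in the gas phase, raises the barrier, counted from the separated molecules, by 10.8 kcal/mol. For the other it gives a barrier of 23.5 kcal/mol in electronic energy above the separated molecules at ωB97M-V/def2-TZVP//B3LYP-D3(BJ)/def2-SVP in the gas phase. For this last level, going from B3LYP-D3(BJ)/def2-SVP to ωB97M-V/def2-TZVP//B3LYP-D3(BJ)/def2-SVP, in electronic energy in the gas phase, raises the barrier, counted from the separated molecules, by 10.7 kcal/mol.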